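In `C[C:3]#[N+:1][S-:5].C/[N:4]=[CH:6]/CC(F)F>>C[C:3]1=[N:1][S:5][N:4](C)[C@H:6]1CC(F)F` two bonds have to be made, C3-C6 and S5-N4. The nitrile carbon C3 carries a methyl group and is joined to N1 by a triple bond; N1 bears a formal positive charge and the terminal sulfur S5 a formal negative one. In the imine, N4 carries a methyl group and is joined by a double bond to C6, which carries the difluoroethyl group. No bond is drawn as broken outright: C3-N1 is drawn as a double bond in the product, and C6-N4 drops to a single bond. With C3 joined to C6 and S5 joined to N4, the atoms C3, N1, S5, N4 and C6 make up a five-membered ring, and the formal charges are gone. The step drawn here, read from left to right, is a 1,3-dipolar cycloaddition of a nitrile sulfide to an imine. This way round is computed here as a rival to the other one; whether partners of these two kinds take it in an experiment is not said here.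

The saddle point and the minima on both sides were optimised at B3LYP-D3(BJ)/def2-SVP; every other level named below is a single point on those geometries. How high does the saddle point lie above the separated molecules at the level of the optimisation? What do the two other levels give for that same saddle point, and how far do their numbers lie from the first one?

For the energies that follow, barriers are counted from the separated molecules; unless something else is named they are given in electronic energy, in the gas phase, at B3LYP-D3(BJ)/def2-SVP. The climb to the saddle point starts from a 10.7 kcal/mol barrier in electronic energy above the separated molecules at B3LYP-D3(BJ)/def2-SVP in the gas phase. The first single point yields a 16.3 kcal/mol barrier in electronic energy above the separated molecules at M06-2X/6-31G(d)//B3LYP-D3(BJ)/def2-SVP in the gas phase. The second single point yields a 15.2 kcal/mol barrier in electronic energy above the separated molecules at ωB97X-D/def2-SVP//B3LYP-D3(BJ)/def2-SVP in the gas phase.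

The two ends of the step can be compared in the same way. The calculation finds a reaction energy in electronic energy between the separate, relaxed molecules of the two sides at B3LYP-D3(BJ)/def2-SVP in the gas phase that comes to -29.1 kcal/mol. The first single point brings a reaction energy in electronic energy between the separate, relaxed molecules of the two sides at M06-2X/6-31G(d)//B3LYP-D3(BJ)/def2-SVP in the gas phase that comes to -33.0 kcal/mol. The second brings a reaction energy in electronic energy between the separate, relaxed molecules of the two sides at ωB97X-D/def2-SVP//B3LYP-D3(BJ)/def2-SVP in the gas phase that comes to -34.6 kcal/mol.

What remains is the distance between the barriers, level by level, taken in the same order. Set against B3LYP-D3(BJ)/def2-SVP, M06-2X/6-31G(d)//B3LYP-D3(BJ)/def2-SVP raises the barrier, counted from the separated molecules, by 5.6 kcal/mol, both in electronic energy in the gas phase. For the remaining level, set against B3LYP-D3(BJ)/def2-SVP, ωB97X-D/def2-SVP//B3LYP-D3(BJ)/def2-SVP raises the barrier, counted from the separated molecules, by 4.5 kcal/mol, both in electronic energy in the gas phase.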